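Two computed reactions are on my desk, and I want to see them drawn ahead of anything else: `[H]/[N:1]=[C:6](\N)N/[C:4](N)=[CH:10]/N>>N[C@:6]12N[C@@:4]1(N)[C@H:10](N)[NH:1]2` and `N[C:7](=O)[CH2:12][CH:8](N)[OH:5]>>N[CH:8]=[CH2:12].N[C:7](=O)[OH:5]`. They share no molecule. I call them the first reaction and the second reaction, in the order of the drawings.

The first reaction starts from one open chain, `[H]/[N:1]=[C:6](\N)N/[C:4](N)=[CH:10]/N`. Reading from the left, there is an imine nitrogen, N1, with its hydrogen, doubly bonded to C6. C6 also bears an amino group and a bridging nitrogen with one hydrogen, which links it to C4. C4 has an amino group of its own and a double bond to C10. C10 carries one hydrogen and another amino group. So the chain is a guanidine unit tied through nitrogen to a diamino alkene, built from carbon, nitrogen and hydrogen alone.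

What changes in it? C6-C4 forms and C10-N1 forms. C4-C10 drops to a single bond, and C6-N1 drops to a single bond too. Every atom of the chain is still there in `N[C@:6]12N[C@@:4]1(N)[C@H:10](N)[NH:1]2`. The product is a bicycle. A ring of three atoms, made of two carbons and the bridging nitrogen, shares one edge with a ring of four atoms, made of three carbons and one nitrogen. The two double bonds of the start are gone, and three carbons are now drawn as stereocentres. At the saddle point the reacting atoms N1, C6, C4 and C10 form a ring of four atoms. How high is the climb to that ring?

The level is ωB97M-V/def2-TZVP on geometries from B3LYP-D3(BJ)/def2-SVP in the gas phase throughout; each barrier is counted from the minimum at the reactant end of the path. Temperature 298.15 K; zero-point and thermal terms from the frequencies at B3LYP-D3(BJ)/def2-SVP. From electronic energy to free energy, the first reaction's barrier in kcal/mol reads 64.4, 62.6 (zero-point energy added), 62.2 (enthalpy), 63.9 (free energy, harmonic, 1 atm), 63.3 (free energy, low modes after Grimme, 1 M).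

The second reaction also starts from one open chain, `N[C:7](=O)[CH2:12][CH:8](N)[OH:5]`. A primary amide sits at one end: C7 with its carbonyl oxygen and its amino group. C7 is bonded to the methylene carbon C12, and C12 is bonded to C8. C8 carries a hydrogen, an amino group and the hydroxyl group whose oxygen is O5.

Here the chain comes apart. C7-O5 forms. C12-C7 breaks and C8-O5 breaks. C8-C12 rises to a double bond. The hydroxyl group keeps its hydrogen and moves whole from C8 to C7. At the saddle point the reacting atoms C7, C12, C8 and O5 form a ring of four atoms. What comes out is a pair of molecules: `N[CH:8]=[CH2:12]`, an enamine with a methylene end, and `N[C:7](=O)[OH:5]`, which is carbamic acid. The carbon-carbon double bond and the acid's hydroxyl on the carbonyl carbon were not there at the start. The carbonyl group itself is drawn the same on both sides of the arrow.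

For the second reaction, in kcal/mol: 62.7 in electronic energy, 60.0 with zero-point energy, 59.9 as an enthalpy, 60.5 as a free energy (harmonic, 1 atm), 60.4 as a free energy (low modes after Grimme, 1 M).

Now the two side by side, read off the drawings. Each starts from a single open chain. Each passes through a ring of four reacting atoms, three carbons and one heteroatom; that heteroatom is a nitrogen in one case and an oxygen in the other. Beyond that the drawings part ways. One chain uses up two double bonds, gets two new single bonds for them and ends as two fused rings. The other chain gives up two single bonds, gets one new single bond and one new double bond, and ends as two open molecules. One chain holds five nitrogens and no oxygen; the other holds two nitrogens and two oxygens.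

On the count of molecules and on hydrogen, the second reaction's one reactant molecule ends as two molecules, the first reaction's stays one; in neither is a hydrogen among the atoms whose bonds form or break. What does zero-point energy do to each barrier? In the calculation, adding zero-point energy moves the second reaction's barrier by -2.7 kcal/mol and the first reaction's by -1.8 kcal/mol: the second reaction's step is the lower by 0.9 kcal/mol. And the step that comes behind the enthalpy? From enthalpy to free energy (harmonic, 1 atm) the first reaction's barrier shifts by +1.7 kcal/mol and the second reaction's by +0.6 kcal/mol; 1.1 kcal/mol lies between the two steps, and the higher one is the first reaction's. Where do the two zero-point steps sit among other computed reactions of their own sort? Among its fellows, the first reaction's zero-point step, -1.8 kcal/mol, lies between the first and the last tenth of the 5,363 computed reactions in which one molecule stays one: median -2.2 kcal/mol, first and last tenth -3.9 kcal/mol and -0.9 kcal/mol. For the other chain, -2.7 kcal/mol is the second reaction's zero-point step; the 1,588 computed reactions in which one molecule ends as more have a median of -4.2 kcal/mol, with the first tenth at -6.1 kcal/mol and the last at -2.3 kcal/mol: it lies between the two tenths.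

A move of the standard state from 1 atm to 1 M changes neither free-energy barrier: one species goes in and one saddle point comes out in each reaction.

Which barrier stands above the other, and by what gap? The first reaction's barrier is the higher in both: by 1.7 kcal/mol in electronic energy and by 2.9 kcal/mol in free energy (low modes after Grimme, 1 M), a gap wider by 1.2 kcal/mol. The zero-point step is the lower for the reaction whose molecule ends as more, as in 66 of 100 pairs of this kind.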